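`C[CH:3]([CH3:5])[CH:7](N)[O:9]O`

The ring of atoms in which the bonds change has four members at the saddle point, C3, C5, C7 and O9, and it belongs to the rearrangement `C[CH:3]([CH3:5])[CH:7](N)[O:9]O>>C[CH:3]([O:9]O)[CH:7](N)[CH3:5]`. A carbon-carbon bond forms, a carbon-oxygen bond forms, a carbon-carbon bond breaks and a carbon-oxygen bond breaks: this step and the other members of its class, steps that start from one molecule, taken from two public data sets and computed anew, share this pattern of bonds. Membership goes by the changing bonds and by which of them share an atom, not by what else the molecule bears; the largest member has 10 non-hydrogen atoms. The reactant, `C[CH:3]([CH3:5])[CH:7](N)[O:9]O`, is an open-chain hydroperoxide with a branched carbon skeleton. C3 is a methine carbon that bears two methyl groups, the labelled C5 and an unlabelled one, and it is bonded to C7. C5 bears three hydrogens and has C3 as its only carbon neighbour. C7 is also a methine carbon; it bears an amino group and, through O9, the hydroperoxy group, whose other oxygen carries the hydrogen. Two heteroatoms share C7, and C3 has carbon neighbours and one hydrogen. Four bonds change among the labelled atoms: C3-C5 breaks and C7-O9 breaks; C7-C5 forms and C3-O9 forms. In the product, `[CH3:5][CH:7](N)[CH:3](C)[O:9]O`, the new bonds give an unbranched chain of four carbons: C3 now bears the hydroperoxy group through O9 beside its unlabelled methyl group, and C7 bears the amino group and the methyl carbon C5. Measured from the minimum at the reactant end of the path, the two barriers share one level, B3LYP-D3(BJ)/def2-SVP, which also gave geometries and harmonic frequencies; the gas counts as ideal, 1 atm, 298.15 K; in this class one molecule passes through the saddle point. To the electronic barrier are added the changes in zero-point energy and thermal enthalpy and the entropy term, which is minus the temperature times the change in entropy. In free energy the barrier of this step reads 82.1 kcal/mol, in electronic energy 86.4 kcal/mol: they differ by the correction, -4.3 kcal/mol. By itself the entropy term is -0.9 kcal/mol: on one molecule's way to the saddle point, translation and nearly all rotation stay as they were. Counted over 92 of the class's steps, the correction has a median of -4.9 kcal/mol; the middle four fifths reach from -6.5 kcal/mol to -2.4 kcal/mol; the step told here lies inside that range. Taking 4.9 kcal/mol off the electronic barrier of each of these steps gave the one in free energy to within 2.5 kcal/mol in at least four cases in five: the margin to keep. Here: 81.5 kcal/mol with the median correction, 82.1 kcal/mol by the calculation: 0.6 kcal/mol apart, inside the margin.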